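How far along its path does the saddle point of this step lie, and where does that stand among steps of its kind?

Let us begin at the reactant end of the path, before any bond has started to change, and take the step as drawn: `CO[C@H:8]1[CH2:6][C:3](c2ccccc2)=[N:5]1>>CO/[CH:8]=[N:5]\[C:3](c1ccccc1)=[CH2:6]`.

The step drawn here, read from left to right, is a four-electron ring opening of a 1-azetine.

Read the left side atom by atom. The reactant holds a four-membered ring of three carbons and one nitrogen. Going round it, N5 is joined to C3 by a double bond, C3 to C6 by a single bond, C6 to C8 by a single bond, and C8 back to N5 by a single bond.

Now the groups on those atoms. C3 carries the phenyl group, attached directly, and has no hydrogen. C6 is a methylene carbon, with two hydrogens beside its two ring neighbours. C8 carries one hydrogen and the methoxy group, joined through its oxygen, and it is the one stereocentre of the reactant. N5 carries no substituent: its two neighbours are C3 and C8. The bond between C6 and C8 therefore runs from the methylene carbon to the carbon that bears the methoxy group, and the phenyl group sits on the other neighbour of that methylene carbon.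

Now the right side. The product, `[CH2:6]=[C:3](/[N:5]=[CH:8]\OC)c1ccccc1`, keeps the phenyl ring and no other ring. Its four reacting atoms form an open chain, in the order C8, N5, C3, C6, with a double bond at each end of the chain and a single bond in the middle. The methoxy group remains on C8 and the phenyl group remains on C3. C6 is now a methylene end, and N5 stands inside the chain.

Compare the two sides bond by bond. C6-C8 breaks, and that is the one bond lost outright. No bond forms between atoms that were apart. The other three bonds of the old ring remain and change their order. C6-C3 rises to a double bond. N5-C8 rises to a double bond. C3-N5 drops to a single bond. Among the four reacting atoms, the left side has one double bond and the right side has two.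

The calculation followed the path from the saddle point down to both ends, and the breaking bond, C6-C8, is the one to watch along it.

Energies are electronic, at B3LYP-D3(BJ)/def2-SVP in the gas phase, counted from the minimum at the reactant end of the path; how far a bond has come means the share made of its change in Wiberg bond order between the path's two ends.

33.1 kcal/mol up to the saddle point, -9.3 kcal/mol from end to end of the path.

The saddle point has C6-C8 at 2.16 Å (bond order 0.49).

There the breaking bond has come 50% of its way; in its class, 284 steps computed alike, the median is 46% and eight of ten lie between 44% and 50%: this step lies at the upper edge of that span, within a point of its end.

These steps split at their median reaction energy, -6.2 kcal/mol: the more downhill half has its saddle points at a median of 45%, the other half at 47%: in this class the bonds have come less far at the saddle points of the more downhill steps; this step is of the more downhill half.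

Three classes computed alike, in the order of their median reaction energies, each with that median and with the median of how far the bonds have come at its saddle points: a 1,3-dipolar cycloaddition of a nitrile oxide to an alkene, 1,461 steps: -34.6 kcal/mol, 26%; a 1,3-dipolar cycloaddition of a diazo compound to an alkene, 657 steps: -23.3 kcal/mol, 34%; this step's class, 284 steps: -6.2 kcal/mol, 46%.

On a next step of this step's class allow for 4 points to either side of the class's median: eight of ten or more of its steps lie within that; less far the more downhill that next step is. At the more reliable ωB97M-V/def2-TZVP the median reaction energy for the 1,3-dipolar cycloaddition of a nitrile oxide to an alkene would be about -45 kcal/mol in place of -34.6 kcal/mol. At ωB97M-V/def2-TZVP the median reaction energy for the 1,3-dipolar cycloaddition of a diazo compound to an alkene would be about -31 kcal/mol in place of -23.3 kcal/mol.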